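Notes to self on one step with two molecules. Start with the groups as drawn. In `C[C:3](C)=[CH:2]O` C2 carries the hydroxyl group and one hydrogen, C3 carries two methyl groups, and C2 and C3 share a double bond. In `C=[C:5](C)[NH:6]N` C5 carries a methyl group, N6 and a methylene end joined through a double bond, while N6 carries one hydrogen and a second nitrogen. Both molecules therefore have a heteroatom sitting directly on a carbon of a carbon-carbon double bond.

The whole step as drawn: `C[C:3](C)=[CH:2]O.C=[C:5](C)[NH:6]N>>C=[C:5](C)[C:3](C)(C)[C@H:2](O)[NH:6]N`. Reading across the arrow, C5-C3 forms, N6-C2 forms, N6-C5 breaks, and C3-C2 drops to a single bond. That makes two new bonds and one lost. The double bond from C5 to the methylene end stands on both sides of the arrow, and the hydroxyl group stays on C2. C3 ends up bonded to four carbons: its two methyl groups, C2 and C5. N6 has moved from C5 to C2. At the transition state, C2, C3, C5 and N6 form a ring of four atoms.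

What would one expect from these structures alone? The forecaster reasoned that a ring of four atoms offers no low-barrier orbital-allowed route. It expected a barrier above anything from ordinary cycloadditions or sigmatropic shifts. The forecaster reasoned that the enol should be nucleophilic at C3, with the hydroxyl group and the two methyl groups pushing density there. It thought that C3 would attack C5 and that N6 would be expelled because C5 could not hold the incoming carbon and N6 while keeping its double bond. Expelling N6 should leave C2 as an oxygen-stabilised cationic centre for the freed nitrogen to capture. The forecaster concluded that C5-C3 would start to form before N6-C5 would break. The nitrogen would still have to swing over to C2, so the forecaster expected a central transition state. It also expected a path running in two stages.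

Now the path itself, walking from the reactant end. Conventions for everything below: unless something else is named, an energy here is an electronic energy at B3LYP-D3(BJ)/def2-SVP in the gas phase, and a barrier is counted from the complex of the two partners. On the bonds, charges are IAO charges and bond orders are Wiberg bond orders in the IAO basis.

Where on the path is the highest point? The transition state lies at 39% of the stretch of the path in which the bonds change. What to look at there: the three bonds around the ring of four atoms, meaning the new bonds C5-C3 and N6-C2 and the old bond N6-C5. 39% into the stretch of the path in which the bonds change, the electronic energy at B3LYP-D3(BJ)/def2-SVP in the gas phase stands at 67.8 kcal/mol above the complex of the two partners; C5-C3 is 2.06 Å long (bond order 0.44), N6-C2 is 1.74 Å long (0.62), N6-C5 is 1.54 Å long (0.85).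

How high is that point for the step as a whole? The step has to get over a barrier of 67.8 kcal/mol in electronic energy above the complex of the two partners at B3LYP-D3(BJ)/def2-SVP in the gas phase. Right beside it stands a barrier of 69.5 kcal/mol in electronic energy above the complex of the two partners at ωB97M-V/def2-TZVP//B3LYP-D3(BJ)/def2-SVP in the gas phase. The blind forecast of 40.0 kcal/mol for the barrier in electronic energy above the complex of the two partners at B3LYP-D3(BJ)/def2-SVP in the gas phase came out 27.8 kcal/mol too low.

Stay at the top for a moment and compare the bonds with each other. At the transition state, N6-C5 is less advanced than C5-C3, and at the transition state, N6-C2 is further along than N6-C5. The blind forecast that the transition state would be central holds: judged by how far the bond changes have come, the transition state is central.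

Do the bonds change together or one after the other? As to the sequence, the forecast that C5-C3 would change before N6-C5 along the path holds: along the path C5-C3 changes before N6-C5. Along the path N6-C2 changes before N6-C5. C5-C3 reaches half of its change at 42% of the stretch of the path in which the bonds change, N6-C2 reaches half of its change at 34% of that stretch and N6-C5 reaches half of its change at 64% of that stretch. So the forecast that N6 would be freed from C5 before capturing C2 does not hold. Then the shape of the profile: the blind forecast that the path would run in two stages does not hold: the path has a single stage.

Past the top, read the same three bonds again, with an eye on what remains of the link between N6 and C5. 74% into the stretch of the path in which the bonds change, the electronic energy at B3LYP-D3(BJ)/def2-SVP in the gas phase stands at 41.1 kcal/mol above the complex of the two partners; C5-C3 is 1.65 Å long (bond order 0.90), N6-C2 is 1.49 Å long (0.92), N6-C5 is 1.83 Å long (0.40). At 74% of that stretch the path is not yet at its end: the energy there lies 48.8 kcal/mol above the minimum at the product end of the path. The step has a reaction energy of -7.7 kcal/mol in electronic energy between the minima at the two ends of the path at B3LYP-D3(BJ)/def2-SVP in the gas phase.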